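Start with what you can read straight off the drawing: `C[CH2:7][OH:9].Cc1ccc([C:4](C(F)(F)F)=[O:2])cc1>>C[CH:7]=[O:9].Cc1ccc([C@H:4](C(F)(F)F)[OH:2])cc1`. In the left partner, C7 carries a methyl group, the hydrogen H7 and the oxygen O9, and O9 carries the hydrogen H9. In the other partner, C4 is double-bonded to O2 and also carries a trifluoromethyl group and a benzene ring, and that ring bears a methyl group para to C4. On the right of the arrow, C4 bears the former H7 and O2 bears the former H9. So you have an alcohol on one side and a carbonyl group on the other, and the two swap roles across the arrow.

As drawn, from left to right, this step is an uncatalysed transfer of two hydrogens from an alcohol to a carbonyl group.

Which bonds must change? Two bonds form, H7-C4 and H9-O2. Two bonds break, H7-C7 and O9-H9. C7-O9 rises to a double bond and C4-O2 drops to a single bond. You can see that H7 travels from carbon to carbon, and H9 from oxygen to oxygen.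

What might you expect from these structures alone? The forecaster reasoned that a step with no metal to bind the two oxygens would have a high barrier. It reasoned that a proton should move easily between two oxygens and that O2 should turn basic as the carbonyl group polarizes, so H9 should run ahead of H7. The forecaster pictured a path in two stages, with the proton moving and the hydride following. It expected the transition state to sit near the middle because the driving force should be moderate.

Now let us walk the path. Unless something else is named, barriers are counted from the complex of the two partners and given in electronic energy, in the gas phase, at B3LYP-D3(BJ)/def2-SVP. Bond orders are Wiberg bond orders in the IAO basis.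

Watch H7-C4 and H9-O2 here: the point at 27% of the stretch of the path in which the bonds change has an electronic energy at B3LYP-D3(BJ)/def2-SVP in the gas phase of 13.4 kcal/mol above the complex of the two partners, with 1.77 Å for H7-C4 (bond order 0.09), 1.55 Å for H9-O2 (0.13), 1.11 Å for H7-C7 (0.84), 0.98 Å for O9-H9 (0.74).

What do H7-C4 and H9-O2 do along the path? Along the path H7-C4 and H9-O2 change together.

And what of O9-H9 against H7-C7? The blind forecast that O9-H9 would change before H7-C7 along the path stays open: the calculation does not settle it.

How many stages does the path have? The forecast that the path would run in two stages does not hold: the path has a single stage.

Where does the transition state lie? The transition state is reached at 55% of the stretch of the path in which the bonds change. At the transition state, H7-C4, H9-O2, H7-C7 and O9-H9 are about equally far along. The blind forecast that the transition state would be central holds: at the transition state the four forming and breaking bonds stand, on average, at 50% of their change in bond order; under 40% counts as early and over 60% as late, so it is central; the per cent of the stretch measures something else, the place on the way.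

How high is the pass? For the transition state you meet a barrier that comes to 32.0 kcal/mol in electronic energy above the complex of the two partners at ωB97M-V/def2-TZVP//B3LYP-D3(BJ)/def2-SVP in the gas phase. Along the path itself stands a barrier that comes to 26.9 kcal/mol in electronic energy above the complex of the two partners at B3LYP-D3(BJ)/def2-SVP in the gas phase. The blind forecast of 32.0 kcal/mol for the barrier in electronic energy above the complex of the two partners at B3LYP-D3(BJ)/def2-SVP in the gas phase came out 5.1 kcal/mol too high.

Past the top, turn your eye to H7-C7 and O9-H9: the point at 96% of the stretch of the path in which the bonds change has an electronic energy at B3LYP-D3(BJ)/def2-SVP in the gas phase of 10.6 kcal/mol above the complex of the two partners, with 1.11 Å for H7-C4 (bond order 0.84), 0.98 Å for H9-O2 (0.76), 1.77 Å for H7-C7 (0.07), 1.66 Å for O9-H9 (0.11).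

From the point at 96% of that stretch the energy has 15.9 kcal/mol yet to fall to the minimum at the product end of the path. The calculation gives a reaction energy of -5.3 kcal/mol in electronic energy between the minima at the two ends of the path at B3LYP-D3(BJ)/def2-SVP in the gas phase.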